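Student: Which number do I quote as the barrier of this step?

Tutor: Start with the drawing, `COc1cccc([C@@H:5]2[CH:6]=[CH:9][CH2:7][S@:2](=O)[O:1]2)c1>>COc1cccc(/[CH:5]=[CH:6]/[CH:9]=[CH2:7])c1.O=[S:2]=[O:1]`. C5 carries the aryl ring, whose methoxy group stands meta, and C5 is bonded to O1. S2 carries the second oxygen and is bonded to O1 and to C7, a methylene carbon. Between C7 and C5 lie C9 and C6, joined by a double bond. Six atoms make up the ring as drawn. The right side shows an aryl diene and sulfur dioxide.

The step drawn here, read from left to right, is a retro-hetero-Diels-Alder loss of sulfur dioxide from a sultine to a diene.

Two bonds break, C7-S2 and C5-O1. C9-C6 drops to a single bond. C6-C5 and C7-C9 each rise to a double bond, and O1-S2 gains double-bond character.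

A forecaster looked at these structures with no numbers in hand. The forecaster reasoned that a ring of this kind should lose sulfur dioxide readily. It thought the aryl ring on C5 could stabilise the C5-O1 cleavage. The forecaster expected the reaction to cost energy, since forming two sigma bonds from a pi system would once have paid. It reasoned that conjugation of the aryl ring with the diene should trim that cost.

We need one convention before any energy: the level is ωB97M-V/def2-TZVP//B3LYP-D3(BJ)/def2-SVP in the gas phase and the energies are given in electronic energy, unless something else is named; a barrier is counted from the reactant at its lowest located minimum. The answer to your question, then, is a barrier in electronic energy above the reactant at its lowest located minimum at ωB97M-V/def2-TZVP//B3LYP-D3(BJ)/def2-SVP in the gas phase that comes to 19.4 kcal/mol. The blind forecast of 18.0 kcal/mol for the barrier in electronic energy above the reactant at its lowest located minimum at ωB97M-V/def2-TZVP//B3LYP-D3(BJ)/def2-SVP in the gas phase came out 1.4 kcal/mol too low, which counts as a hit.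

Now ask where the count begins. The end of the path offers a second starting point, and from there the step shows a barrier in electronic energy above the minimum at the reactant end of the path at ωB97M-V/def2-TZVP//B3LYP-D3(BJ)/def2-SVP in the gas phase that comes to 19.5 kcal/mol.

Next, keep the geometries and change only the method: the barrier in electronic energy above the reactant at its lowest located minimum in the gas phase, always with the saddle point and the minima on both sides as optimised at B3LYP-D3(BJ)/def2-SVP, comes to 16.1 kcal/mol at B3LYP-D3(BJ)/def2-SVP, 21.9 kcal/mol at M06-2X/6-311+G(d,p), 19.5 kcal/mol at M06-2X/def2-TZVP, 23.6 kcal/mol at ωB97X-D/def2-SVP and 19.4 kcal/mol at ωB97M-V/def2-TZVP. Each change also has its own shift, reckoned from the level of the geometry. In electronic energy in the gas phase, the change from B3LYP-D3(BJ)/def2-SVP to M06-2X/6-311+G(d,p)//B3LYP-D3(BJ)/def2-SVP raises the barrier, counted from the reactant at its lowest located minimum, by 5.8 kcal/mol. In a second comparison, in electronic energy in the gas phase, the change from B3LYP-D3(BJ)/def2-SVP to M06-2X/def2-TZVP//B3LYP-D3(BJ)/def2-SVP raises the barrier, counted from the reactant at its lowest located minimum, by 3.4 kcal/mol. In a third, in electronic energy in the gas phase, the change from B3LYP-D3(BJ)/def2-SVP to ωB97X-D/def2-SVP//B3LYP-D3(BJ)/def2-SVP raises the barrier, counted from the reactant at its lowest located minimum, by 7.4 kcal/mol.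

The medium is the last thing varied here. Going from the gas phase to the SMD (solvation model based on density) continuum model of acetonitrile at B3LYP-D3(BJ)/def2-SVP, in electronic energy, moves the barrier, counted from the reactant at its lowest located minimum, by 0.8 kcal/mol, which counts as about the same. A further continuum model comes next: going from the gas phase to a conductor-like polarizable continuum model of toluene at B3LYP-D3(BJ)/def2-SVP, in electronic energy, moves the barrier, counted from the reactant at its lowest located minimum, by 0.6 kcal/mol, which counts as about the same. With the last of the three, going from the gas phase to the SMD (solvation model based on density) continuum model of toluene at B3LYP-D3(BJ)/def2-SVP, in electronic energy, moves the barrier, counted from the reactant at its lowest located minimum, by 0.4 kcal/mol, which counts as about the same.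

That leaves the place where the step leads, the diene and sulfur dioxide. The separated molecules show a reaction energy in electronic energy between the separate, relaxed molecules of the two sides at ωB97M-V/def2-TZVP//B3LYP-D3(BJ)/def2-SVP in the gas phase that comes to 5.2 kcal/mol. The blind forecast of 7.0 kcal/mol for the reaction energy in electronic energy between the separate, relaxed molecules of the two sides at ωB97M-V/def2-TZVP//B3LYP-D3(BJ)/def2-SVP in the gas phase came out 1.8 kcal/mol too high, which counts as a hit. The path's two ends show a reaction energy in electronic energy between the minima at the two ends of the path at ωB97M-V/def2-TZVP//B3LYP-D3(BJ)/def2-SVP in the gas phase that comes to 3.2 kcal/mol. The same two ends show a reaction energy in electronic energy between the minima at the two ends of the path at B3LYP-D3(BJ)/def2-SVP in the gas phase that comes to 4.5 kcal/mol.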